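Let us begin with what the forecaster could see and what it could not: it had the structures, the bonds that change, the level and the medium in front of it, and no energy, no length and no bond order from the calculation. So we put the same thing on the board and read it as drawn: `CC(=O)[N-:4]/[N+:7](C)=[N:1]/C.CCOC(=O)[C:3]#[CH:2]>>CCOC(=O)[C:3]1=[CH:2][N:1](C)[N:7](C)[N:4]1C(C)=O`.

As drawn, from left to right, this step is a 1,3-dipolar cycloaddition of an azimine to an alkyne.

Partner A is `C/[N:1]=[N+:7](\C)[N-:4]C(C)=O`, which bears N1, N4 and N7, and partner B is `[CH:2]#[C:3]C(=O)OCC`, which bears C2 and C3.

Let us walk along the chain. N4 carries the acetyl group and a formal negative charge, N7 sits in the middle with a methyl group and a formal positive charge, and N1 ends the chain with its own methyl group. On the other molecule, C3 carries the ester group and C2 carries a hydrogen. Two bonds form, N1-C2 and N4-C3, while N1-N7 drops to a single bond and C2-C3 drops from a triple to a double bond. The product as drawn holds a five-membered ring.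

Now we follow the forecaster's thinking. The forecaster reasoned that the ester group would polarise the alkyne and make C2 the electrophilic end. The forecaster thought that the acetyl group would temper the nucleophilicity of N4. N1 should reach C2 more readily than N4 reaches the ester-bearing C3. The N1-C2 contact should then be the tighter one at the saddle point, with N4-C3 still stretched. The forecaster judged that an acylated azimine would be a reactive dipole toward a polarised alkyne. The forecaster inferred an early transition state with both forming bonds still long. The forecaster concluded with one figure for the barrier and one length for each forming bond.

Now we turn to the calculation, and what follows is electronic energy at ωB97M-V/def2-TZVP on geometries from B3LYP-D3(BJ)/def2-SVP in the gas phase wherever nothing else is named, with each barrier counted from the complex of the two partners. The path runs in one stage.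

How high is the saddle point? Keeping the structures of the saddle point and of the minima on both sides as B3LYP-D3(BJ)/def2-SVP gave them, the barrier in electronic energy above the complex of the two partners in the gas phase is 14.3 kcal/mol at B3LYP-D3(BJ)/def2-SVP, 16.6 kcal/mol at M06-2X/6-31G(d), 12.0 kcal/mol at PBE0-D3(BJ)/def2-SVP, 17.9 kcal/mol at ωB97X-D/def2-TZVP and 17.5 kcal/mol at ωB97M-V/def2-TZVP. The blind forecast of 14.0 kcal/mol for the barrier in electronic energy above the complex of the two partners at ωB97M-V/def2-TZVP//B3LYP-D3(BJ)/def2-SVP in the gas phase was 3.5 kcal/mol too low.

The path as a whole comes with a reaction energy in electronic energy between the minima at the two ends of the path at ωB97M-V/def2-TZVP//B3LYP-D3(BJ)/def2-SVP in the gas phase that comes to -56.9 kcal/mol.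

What does reaching the saddle point cost each molecule? The electronic distortion energy of partner B at B3LYP-D3(BJ)/def2-SVP in the gas phase, 10.0 kcal/mol, is larger than that of partner A, 7.4 kcal/mol. Against those two costs we write an electronic interaction energy of -16.3 kcal/mol between the two distorted partners at the transition state at B3LYP-D3(BJ)/def2-SVP in the gas phase.

Next we look at the isolated molecules. Of the two frontier pairings on the board, the gap from the HOMO of partner B to the LUMO of partner A at B3LYP-D3(BJ)/def2-SVP, 6.0 eV, is larger than the gap from the HOMO of partner A to the LUMO of partner B at B3LYP-D3(BJ)/def2-SVP, 4.7 eV.

What about the geometry of the saddle point? The optimised structure has N1-C2 measuring 1.95 Å at the transition state. On that contact, the forecast of 2.15 Å for N1-C2 was 0.20 Å too long.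

At the ester-bearing carbon we find N4-C3 measuring 2.46 Å. The forecast of 2.45 Å for N4-C3 was 0.01 Å too short, which counts as a hit.

How far have the bonds come? Bond orders are Wiberg bond orders in the IAO basis and charges are IAO charges, at B3LYP-D3(BJ)/def2-SVP. The saddle point carries N1-C2 with a bond order of 0.42 at the transition state and N4-C3 with a bond order of 0.19. In the old framework we read N1-N7 with a bond order of 1.32 and C2-C3 with a bond order of 2.43. Across the gap between the molecules, partner A has given up 0.13 e of charge at the transition state, and partner B has taken up 0.13 e of charge at the transition state. N1-C2 has covered 35% of the way to its product bond order at the transition state, and N4-C3 has covered 18% of the way to its product bond order. On average the two forming bonds stand at 27% of their change in bond order, and the board also gets a synchronicity of 0.68 at the transition state. The blind forecast that the transition state would be early holds: this is an early transition state.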